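The bonds to be made and broken in `[CH2:9]=[CH:3][CH:1]=[O:2].C1C[CH:5]=[CH:4]1>>C1C[C@H:5]2[O:2][CH:1]=[CH:3][CH2:9][C@@H:4]12` can be read off the labels. C9-C4 forms, joining the methylene end of the unsaturated aldehyde to one alkene carbon of the four-membered ring, and O2-C5 forms, joining the carbonyl oxygen to the other alkene carbon. These are the two new bonds; no bond is lost outright, and every other change is a change of order. The aldehyde partner brings a chain of four atoms, C9, C3, C1 and O2, with a double bond at each end and a single bond in the middle. The two termini of this chain, C9 and O2, are the atoms that take up new partners. C9-C3 drops to a single bond, C1-O2 drops to a single bond, and C3-C1 rises to a double bond, so the one double bond of the product stands in the middle of the old chain. In the ring partner, C4-C5 drops to a single bond. Three double bonds are drawn on the left of the arrow and one on the right. C4 and C5 are equivalent as drawn, so O2 bonding to C5 and O2 bonding to C4 give one and the same connectivity. The product has a six-membered ring of O2, C1, C3, C9, C4 and C5, fused to the four-membered ring, which stays in place. O2 now links C1 and C5, and an enol ether stands where the aldehyde group was. C4 and C5 each keep one hydrogen and become stereocentres. At the saddle point the reacting atoms form a ring of six atoms, and the shape is endo. Each number in a solvent rests on single points at the gas-phase geometries, in electronic energy at B3LYP-D3(BJ)/def2-SVP, and is set against the gas phase; the barrier is counted from the complex of the two partners; up to 0.5 kcal/mol counts as about the same. For this step the calculation finds a barrier of 16.7 kcal/mol in the gas phase. With the conductor-like model, acetonitrile raises the barrier by 0.1 kcal/mol; toluene leaves it unchanged to the tenth of a kcal/mol: both count as about the same as in the gas phase. With SMD, acetonitrile raises the barrier by 0.2 kcal/mol; toluene raises it by 0.2 kcal/mol: both count as about the same as in the gas phase. Which of the two continuum models is used, the conductor-like one or SMD, moves the barrier by no more than 0.5 kcal/mol for either solvent. Charges are IAO charges. The labelled atoms are C9, C3, C1 and O2 of the unsaturated aldehyde and C4 and C5 of the four-membered ring; at them the new bonds C9-C4 and O2-C5 form, C3-C1 rises to a double bond, and C9-C3, C1-O2 and C4-C5 drop to single bonds. The labelled atoms bear 0.12 e less charge, whatever its sign, at the transition state than at the reactant end of the path. Take 100 steps computed alike whose labelled atoms bear over 0.10 e less charge, signs aside, at the transition state: acetonitrile in the conductor-like model lowers the barrier in 31 of them, leaves it about the same in 36 and raises it in 33; this step is among the 36 with about the same barrier; in SMD acetonitrile leaves this step's barrier about the same.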